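Five atoms make up the ring in which the bonds change, and the reaction as drawn identifies them: `N#CC[N:6]=[N+:1]=[N-:4].COC[C:7]1=[CH:8]CCC1>>COC[C@:7]12CCC[C@H:8]1[N:4]=[N:1][N:6]2CC#N`. The step drawn here, read from left to right, is a 1,3-dipolar cycloaddition of an azide to an alkene. Three of the five atoms are nitrogens of the azide `N#CC[N:6]=[N+:1]=[N-:4]`: N6 carries the cyanomethyl group, N4 is the terminal nitrogen, and N1 stands between them. The other two, C7 and C8, are the alkene carbons of `COC[C:7]1=[CH:8]CCC1`. C7 carries the methoxymethyl group and C8 carries one hydrogen. The alkene belongs to a five-membered carbon ring.

Two bonds form, N6-C7 and N4-C8, and each joins an end of the nitrogen chain to one alkene carbon. C7-C8 drops to a single bond, and N6-N1 drops to a single bond as well. The new ring is drawn with a double bond between N1 and N4, and it shares C7 and C8 with the carbon ring. In the structure as drawn, C7 holds no hydrogen and C8 keeps its one.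

Where along the path does the transition state lie, how high is it, and how far have the two forming bonds come there? The structures as drawn leave these matters open, and the computed path is the place to look. Two conventions apply to everything that comes next. Unless something else is named, an energy here is an electronic energy at B3LYP-D3(BJ)/def2-SVP in the gas phase and a barrier is counted from the complex of the two partners. Bond orders are Wiberg bond orders in the IAO basis and charges are IAO charges.

Where does the transition state lie? The transition state comes at 39% of the stretch of the path in which the bonds change. The atoms to look at there are N6 and C7, and N4 and C8. At 39% of the stretch of the path in which the bonds change, the electronic energy at B3LYP-D3(BJ)/def2-SVP in the gas phase is 16.6 kcal/mol above the complex of the two partners, with N6-C7 at 2.24 Å (bond order 0.26), N4-C8 at 2.15 Å (0.35). How high is that climb? The calculation finds a barrier of 16.6 kcal/mol in electronic energy above the complex of the two partners at B3LYP-D3(BJ)/def2-SVP in the gas phase. Beside it stands a barrier of 20.9 kcal/mol in electronic energy above the complex of the two partners at ωB97M-V/def2-TZVP//B3LYP-D3(BJ)/def2-SVP in the gas phase.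

How far have the two forming bonds come at the transition state? Early or late is judged here by the bond orders: on average the two forming bonds have come 31% of their way at the transition state (early under 40%, late over 60%), which makes it early; the place on the way, in per cent of the stretch, is a second measure.

The same two pairs of atoms, N6 with C7 and N4 with C8, are the ones to look at next. At 98% of the stretch of the path in which the bonds change, the electronic energy at B3LYP-D3(BJ)/def2-SVP in the gas phase is 17.4 kcal/mol below the complex of the two partners, with N6-C7 at 1.63 Å (bond order 0.86), N4-C8 at 1.52 Å (0.96). The path goes on beyond the point at 98% of that stretch: the energy there is still 9.3 kcal/mol above the minimum at the product end of the path. The step has a reaction energy of -26.7 kcal/mol in electronic energy between the minima at the two ends of the path at B3LYP-D3(BJ)/def2-SVP in the gas phase.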